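The reactant `C/[CH:5]=[CH:6]/[CH2:4][O:3]/[CH:2]=[CH:1]\c1ccccn1` is an ether in which O3 links two unsaturated carbon chains. On one side O3 is bonded to C2, and C2 is doubly bonded to C1, which carries a pyridyl ring. On the other side O3 is bonded to the methylene carbon C4, which is joined to C6, and C6 is doubly bonded to C5, which carries a methyl group. In the product `C[C@@H:5]([CH:6]=[CH2:4])[C@H:1](c1ccccn1)[CH:2]=[O:3]` the pyridyl-bearing carbon and the methyl-bearing carbon are neighbours, C2 has become the carbon of an aldehyde, and C4 is a terminal methylene end of a vinyl group. One bond forms, C1-C5, and one bond breaks, O3-C4. C2-O3 rises to a double bond, as does C4-C6. C1-C2 drops to a single bond, and so does C6-C5. The reacting atoms form a ring of six atoms at the transition state, in a chair shape.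

From the structures alone, the forecaster reasoned that the pyridyl group on C1 could stabilise the character developing at C1 and C2. It reasoned that the oxygen at one end and the aryl group at the other should favour stretching of the carbon-oxygen bond over closure of the carbon-carbon bond. The methyl group on C5 was thought to hamper bond formation at that carbon, so O3-C4 was expected to change before C1-C5. Both motions were expected to belong to one event over one saddle point, so the forecaster pictured a path in one stage. The forecaster argued that the gain of a carbonyl group should release much energy, and it judged the transition state to be central since the breaking bond would already be stretched there. For the barrier, the forecaster assumed that the pyridyl and methyl groups should bring the value below that of an unsubstituted parent ether.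

Two conventions precede the numbers. Throughout, energies are given in electronic energy at B3LYP-D3(BJ)/def2-SVP in the gas phase, unless something else is named, and a barrier is counted from the minimum at the reactant end of the path. Also, the bond orders are of Wiberg's kind, in the IAO basis.

The path is followed from the reactant end, with attention on the distance from C1 to C5 across the ring and on the link of O3 to C4. In the calculation, 2% into the stretch of the path in which the bonds change, the electronic energy at B3LYP-D3(BJ)/def2-SVP in the gas phase stands at 9.5 kcal/mol above the minimum at the reactant end of the path; C1-C5 is 2.79 Å long (bond order 0.03), O3-C4 is 1.52 Å long (0.84). The top of the path is the next thing to locate: the transition state lies at 41% of the stretch of the path in which the bonds change. Its height comes out as a barrier of 22.9 kcal/mol in electronic energy above the minimum at the reactant end of the path at B3LYP-D3(BJ)/def2-SVP in the gas phase. A single-point evaluation on the same geometries yields a barrier of 29.5 kcal/mol in electronic energy above the minimum at the reactant end of the path at ωB97M-V/def2-TZVP//B3LYP-D3(BJ)/def2-SVP in the gas phase. On the height, the blind forecast of 26.0 kcal/mol for the barrier in electronic energy above the minimum at the reactant end of the path at B3LYP-D3(BJ)/def2-SVP in the gas phase was 3.1 kcal/mol too high.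

As to the location of the saddle point, the blind forecast that the transition state would be central holds: judged by how far the bond changes have come, the transition state is central. What remains is to look at the same two contacts at the product end of the stretch. There, 96% into the stretch of the path in which the bonds change, the electronic energy at B3LYP-D3(BJ)/def2-SVP in the gas phase stands at 0.7 kcal/mol above the minimum at the reactant end of the path; C1-C5 is 1.72 Å long (bond order 0.84), O3-C4 is 2.57 Å long (0.03).

The two bonds can also be timed individually. According to the computed bond orders, O3-C4 is half changed at 30% of the stretch of the path in which the bonds change, whereas C1-C5 is half changed at 62% of that stretch. Regarding the sequence, the blind forecast that O3-C4 would change before C1-C5 along the path holds: along the path C1-C5 lags behind O3-C4. The forecast that the path would run in one stage holds: along the path the bonds change in one stage.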